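`CC(C)(C)[C:5]([O:8][CH2:3][CH:1]=[CH2:9])=[S:6]>>CC(C)(C)[C:5](=[O:8])[S:6][CH2:9][CH:1]=[CH2:3]`

`N#C[C:5]([O:8][CH2:3][CH:1]=[CH2:9])=[S:6]>>N#C[C:5](=[O:8])[S:6][CH2:9][CH:1]=[CH2:3]`

The two reactions shown share their class: either one, taken from left to right as drawn, is a [3,3] rearrangement of an O-allylic thiono compound to the S-allylic thiolo compound, drawn as one step.

Both reactions share one frame: a chain of three carbons, C3, C1 and C9, and a carbon C5 that bears O8 and S6. Each side of each reaction holds a single molecule. On the left-hand side of the tert-butyl member and of the cyano member, O8 links C5 to the C3 end of the chain, and S6 is bonded to C5 alone. On the right-hand side of each, S6 links C5 to the C9 end of the chain, and O8 is bonded to C5 alone. The right-hand side has the new S6-C9 bond, and the O8-C3 bond is gone. C5-O8 rises to a double bond, and S6-C5 drops to a single bond. Along the chain, C3-C1 rises to a double bond, and C1-C9 drops to a single bond. The one group changed from one member to the other is the group on C5: a tert-butyl group in the tert-butyl member, a cyano group in the cyano member. On both sides of each reaction that group stands on C5, an atom whose bonds change, and one atom further off from O8 and S6.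

Lower means more negative or less positive, and a lower member is named only where the two differ by more than 1.0 kcal/mol; only the level changes; the reaction energies stay electronic and in the gas phase; at neither level is a structure relaxed again: reactants and products stand as optimised at B3LYP-D3(BJ)/def2-SVP; one definition serves both members: right-hand side less left-hand side, taken between the reactant and the product, each at its lowest located minimum.

The tert-butyl member has a reaction energy of -12.5 kcal/mol at M06-2X/def2-TZVP, the cyano member one of -10.4 kcal/mol; the tert-butyl member's reaction energy is the lower of the two, by 2.1 kcal/mol.

At ωB97M-V/def2-TZVP, -13.5 kcal/mol is computed as the reaction energy of the tert-butyl member, -12.0 kcal/mol as that of the cyano member; the two differ by 1.5 kcal/mol, with the tert-butyl member the lower.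

On paper, the cyano member's reaction forwards and the tert-butyl member's backwards add up to an exchange, whose energy is the cyano member's reaction energy less the tert-butyl member's.

As the level changes, the tert-butyl member's reaction energy shifts by -1.0 kcal/mol, the cyano member's by -1.6 kcal/mol: the difference goes from +2.1 kcal/mol to +1.5 kcal/mol, a change of 0.6 kcal/mol.

From 135 reactions of this class 155 pairs were formed and counted: by size, reaction energies shift by 1.6 kcal/mol in the median and differences change by 0.2 kcal/mol; eight in ten differences change by no more than 0.5 kcal/mol; for the 78 pairs that can be ranked at M06-2X/def2-TZVP, the ranking at ωB97M-V/def2-TZVP is the same in 63, reversed in none and too close to call in 15; this pair is one of the pairs counted for the class.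

If a further pair from the class is to be judged, take the difference at ωB97M-V/def2-TZVP to be its value at M06-2X/def2-TZVP: within 0.5 kcal/mol of that value eight times out of ten; the lower member stays the lower in 63 of 78 pairs that can be ranked; single reaction energies are shifted at least twice as much, 1.6 kcal/mol against 0.2 kcal/mol in the median; the 0.5 kcal/mol reflects how the differences scatter, not how accurate either level is.

This pair: a change of 0.6 kcal/mol in the difference, outside the 0.5 kcal/mol that covers eight pairs in ten; at M06-2X/def2-TZVP as at ωB97M-V/def2-TZVP, the lower reaction energy belongs to the tert-butyl member.

How often such an estimate holds was counted on some computed cases of the class; for further cases it may hold less often.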